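Two bonds have to be made and one broken in the step `C[N:3]=[CH2:9].C[N:6](N)[CH3:1]>>C[N:3]([CH2:9][N:6](C)N)[CH3:1]`: N6-C9 and C1-N3 form, and C1-N6 breaks. By its class are meant the steps of two public data sets, computed anew, that share its pattern of bonds formed, broken and changed in order between the same elements. The imine on the left of the reaction arrow has three heavy atoms: C9 is a methylene carbon with two hydrogens, N3 is joined to it by a double bond, and N3 carries one unlabelled methyl group, which stays in place throughout. The partner is a hydrazine with a nitrogen-nitrogen single bond: N6 bears two methyl groups, one of them with the carbon C1, and an amino group. C1 is a methyl carbon with three hydrogens, bonded to N6 and to no other heavy atom. Neither molecule carries a formal charge, and none appears in the product as drawn. The methyl group of C1 passes from N6 to N3 in the same step, and N6 takes a bond to C9. C9-N3 drops to a single bond. N6 keeps its amino group and its unlabelled methyl group, the nitrogen-nitrogen bond stays intact, and every hydrogen stays on its atom. At the saddle point the reacting atoms C1, N3, C9 and N6 form a ring of four atoms. New in the product are the N6-C9 and C1-N3 bonds: C9 is now a methylene carbon between N3 and N6, N3 bears two methyl groups and C9, and N6 bears one methyl group, the amino group and C9. Both barriers are electronic energies in the gas phase, counted from the separated molecules, on geometries from B3LYP-D3(BJ)/def2-SVP. -0.6 kcal/mol: by so much this step's barrier moves from M06-2X/def2-TZVP, 70.7 kcal/mol, to ωB97M-V/def2-TZVP, 70.1 kcal/mol. That move has a median of -0.8 kcal/mol in its class (106 steps computed alike) and runs from -1.7 kcal/mol to 0.0 kcal/mol in eight of ten: this step lies inside that span. In eight of ten or more of these steps the class's median, added to the barrier at M06-2X/def2-TZVP, gave the barrier at ωB97M-V/def2-TZVP to within 0.9 kcal/mol: on a next step of the class computed alike allow for that much. On this step itself 70.7 kcal/mol with the median added gives 69.9 kcal/mol, 0.2 kcal/mol from the 70.1 kcal/mol at ωB97M-V/def2-TZVP: within that allowance; without the median added the miss is 0.6 kcal/mol; this step is itself among the 106 steps counted.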